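I start from what is drawn: `COC(=O)[C:6](C(C)=O)=[N+:8]=[N-:7].CCOC[C:2]#[CH:1]>>CCOC[C:2]1=[CH:1][C@@:6](C(C)=O)(C(=O)OC)[N:8]=[N:7]1`. C6 carries two groups, a methyl ester and an acetyl group. It is also bonded to N8, and N8 is bonded to N7. On the other partner, C2 carries the ethoxymethyl chain, and C1 carries a hydrogen and nothing else.

Now the product. C6 keeps both of its groups. C6-C1 forms and N7-C2 forms, so two bonds form. C6-N8 drops to a single bond. C1-C2 is triple on the left and double on the right. The step drawn here, read from left to right, is a 1,3-dipolar cycloaddition of a diazo compound to an alkyne. At the saddle point the reacting atoms form a ring of five atoms.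

I fix the structures next. The saddle point and the minima on both sides were optimised at B3LYP-D3(BJ)/def2-SVP. Every other level is a single point on those geometries. That leaves three questions. How high is the barrier at the geometry's own level? What does each other level give on the same structures? And what happens to the reaction energy? Here the level is B3LYP-D3(BJ)/def2-SVP in the gas phase, energies are told in electronic energy and a barrier is measured from the separated molecules, save where something else is named.

I take the geometry's own level to begin with, and the calculation has a barrier that comes to 17.7 kcal/mol in electronic energy above the separated molecules at B3LYP-D3(BJ)/def2-SVP in the gas phase. I change the basis set, and this step has a barrier that comes to 15.8 kcal/mol in electronic energy above the separated molecules at B3LYP-D3(BJ)/6-31G(d)//B3LYP-D3(BJ)/def2-SVP in the gas phase. One more basis set brings a barrier that comes to 21.0 kcal/mol in electronic energy above the separated molecules at B3LYP-D3(BJ)/def2-TZVP//B3LYP-D3(BJ)/def2-SVP in the gas phase. Then I change the functional too, and the step shows a barrier that comes to 22.5 kcal/mol in electronic energy above the separated molecules at ωB97M-V/def2-TZVP//B3LYP-D3(BJ)/def2-SVP in the gas phase.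

Now the other end of the path, in the same order of levels. The geometry's own level assigns this step a reaction energy that comes to -38.9 kcal/mol in electronic energy between the separate, relaxed molecules of the two sides at B3LYP-D3(BJ)/def2-SVP in the gas phase. The next single point yields a reaction energy that comes to -41.9 kcal/mol in electronic energy between the separate, relaxed molecules of the two sides at B3LYP-D3(BJ)/6-31G(d)//B3LYP-D3(BJ)/def2-SVP in the gas phase. After it I have a reaction energy that comes to -31.9 kcal/mol in electronic energy between the separate, relaxed molecules of the two sides at B3LYP-D3(BJ)/def2-TZVP//B3LYP-D3(BJ)/def2-SVP in the gas phase. The remaining level gives a reaction energy that comes to -39.7 kcal/mol in electronic energy between the separate, relaxed molecules of the two sides at ωB97M-V/def2-TZVP//B3LYP-D3(BJ)/def2-SVP in the gas phase.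

I go back to the barrier and set each level against the geometry's own. How large is each shift, and which way does it go? I keep the same order. In electronic energy in the gas phase, the change from B3LYP-D3(BJ)/def2-SVP to B3LYP-D3(BJ)/6-31G(d)//B3LYP-D3(BJ)/def2-SVP lowers the barrier, counted from the separated molecules, by 1.9 kcal/mol. On to the next level: in electronic energy in the gas phase, the change from B3LYP-D3(BJ)/def2-SVP to B3LYP-D3(BJ)/def2-TZVP//B3LYP-D3(BJ)/def2-SVP raises the barrier, counted from the separated molecules, by 3.3 kcal/mol. I end on the remaining one: in electronic energy in the gas phase, the change from B3LYP-D3(BJ)/def2-SVP to ωB97M-V/def2-TZVP//B3LYP-D3(BJ)/def2-SVP raises the barrier, counted from the separated molecules, by 4.8 kcal/mol.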